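Notes on one step: `C/[N:9]=[C:2](\c1ccc(-c2ccccc2F)cc1)[N:8]=[N+:5]=[N-:1]>>C[n:9]1[c:2](-c2ccc(-c3ccccc3F)cc2)[n:8][n:5][n:1]1`. C2 carries three things as drawn: N9 through a double bond, N8 through a single bond, and a phenyl ring. That phenyl ring holds a second ring para to C2, and the second ring has a fluorine ortho to the link between the rings. N9 bears a methyl group. N8 opens the azide chain, then comes the central N5 with its formal plus charge, then the end atom N1 with its formal minus charge.

N9 and N1 are the two ends of the chain N9, C2, N8, N5, N1, so a new N9-N1 bond closes a ring. The product as drawn is a five-membered ring of four nitrogens and one carbon, with the methyl group on a nitrogen and the aryl group on the carbon. The new bond is the only one that forms, and none breaks; the orders of N9-C2, C2-N8, N8-N5 and N5-N1 change in the same step. As drawn, from left to right, this step is an azide-tetrazole ring closure.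

So what is "the barrier" of this step? Which number belongs to which kind of energy, and what becomes of it on another level?

My reference for everything here: the level is ωB97M-V/def2-TZVP//B3LYP-D3(BJ)/def2-SVP in the gas phase and the energies are given in electronic energy, unless something else is named; a barrier is counted from the reactant at its lowest located minimum. The calculation gives a 13.7 kcal/mol barrier in electronic energy above the reactant at its lowest located minimum at ωB97M-V/def2-TZVP//B3LYP-D3(BJ)/def2-SVP in the gas phase. Next along the kinds of energy, the step has a 13.3 kcal/mol barrier in electronic energy with zero-point energy above the reactant at its lowest located minimum at ωB97M-V/def2-TZVP//B3LYP-D3(BJ)/def2-SVP in the gas phase.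

The enthalpy of activation is the enthalpy of the saddle point minus that of the reactant, each being the electronic energy with zero-point energy, thermal energy and the pressure-volume term on top. For this saddle point the computed figure is a 12.8 kcal/mol barrier in enthalpy above the reactant at its lowest located minimum at ωB97M-V/def2-TZVP//B3LYP-D3(BJ)/def2-SVP in the gas phase.

Free energy comes in four versions here, from two treatments of the low modes and two standard states. The plain version is a 14.0 kcal/mol barrier in free energy (harmonic, 1 atm) above the reactant at its lowest located minimum at ωB97M-V/def2-TZVP//B3LYP-D3(BJ)/def2-SVP in the gas phase. Changing the standard state gives a 14.0 kcal/mol barrier in free energy (harmonic, 1 M) above the reactant at its lowest located minimum at ωB97M-V/def2-TZVP//B3LYP-D3(BJ)/def2-SVP in the gas phase. Treating the low modes differently gives a 13.9 kcal/mol barrier in free energy (low modes after Grimme, 1 atm) above the reactant at its lowest located minimum at ωB97M-V/def2-TZVP//B3LYP-D3(BJ)/def2-SVP in the gas phase. The version with both changes is a 13.9 kcal/mol barrier in free energy (low modes after Grimme, 1 M) above the reactant at its lowest located minimum at ωB97M-V/def2-TZVP//B3LYP-D3(BJ)/def2-SVP in the gas phase.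

Now the geometries stay and the level changes. On the geometries optimised at B3LYP-D3(BJ)/def2-SVP, the saddle point's and those of the minima on both sides, the barrier in electronic energy above the reactant at its lowest located minimum in the gas phase comes to 13.0 kcal/mol at B3LYP-D3(BJ)/def2-SVP, 11.5 kcal/mol at B3LYP-D3(BJ)/6-31G(d), 16.6 kcal/mol at M06-2X/def2-TZVP, 15.0 kcal/mol at ωB97X-D/def2-TZVP and 13.7 kcal/mol at ωB97M-V/def2-TZVP. Each shift then in turn. Set against B3LYP-D3(BJ)/def2-SVP, B3LYP-D3(BJ)/6-31G(d)//B3LYP-D3(BJ)/def2-SVP lowers the barrier, counted from the reactant at its lowest located minimum, by 1.5 kcal/mol, both in electronic energy in the gas phase. On the other side, set against B3LYP-D3(BJ)/def2-SVP, M06-2X/def2-TZVP//B3LYP-D3(BJ)/def2-SVP raises the barrier, counted from the reactant at its lowest located minimum, by 3.7 kcal/mol, both in electronic energy in the gas phase. In the same direction, set against B3LYP-D3(BJ)/def2-SVP, ωB97X-D/def2-TZVP//B3LYP-D3(BJ)/def2-SVP raises the barrier, counted from the reactant at its lowest located minimum, by 2.1 kcal/mol, both in electronic energy in the gas phase.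

The step ends at the ring `Cn1nnnc1-c1ccc(-c2ccccc2F)cc1`. It has a reaction energy in electronic energy between the minima at the two ends of the path at B3LYP-D3(BJ)/def2-SVP in the gas phase that comes to -18.3 kcal/mol. It has a reaction energy in electronic energy between the minima at the two ends of the path at ωB97M-V/def2-TZVP//B3LYP-D3(BJ)/def2-SVP in the gas phase that comes to -23.7 kcal/mol.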